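Take nothing on trust, not even the drawing: begin at the reactant end of the path and check the reaction atom by atom. The reaction as drawn is `CCOC(C)(C)[CH:7]=[O+:6][BH-:9](C)C>>CCOC(C)(C)[CH2:7][O:6][B:9](C)C`. As drawn, from left to right, this step is a hydride shift from boron to carbon in the Lewis adduct of a borane and a carbonyl compound.

Read the left side slowly. C7 carries one hydrogen of its own and stands double-bonded to O6. O6 bears a formal positive charge and is joined to B9. B9 bears a formal negative charge and holds H9 and two methyl groups. On its other side C7 is joined to a carbon with two methyl groups and an ethoxy group, and that whole fragment is drawn alike on both sides of the arrow. Now the right side. The former H9 is bonded to C7, which carries two hydrogens there. B9 keeps its two methyl groups and its link to O6, and it has three bonds in all. Neither O6 nor B9 bears a formal charge on this side. So the drawing demands this much: H9-C7 forms, B9-H9 breaks and C7-O6 drops to a single bond. B9-O6 is drawn single on both sides of the arrow. H9 is the one atom that changes partner.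

Numbers now, on stated terms: read every energy as electronic energy at B3LYP-D3(BJ)/def2-SVP in the gas phase unless the sentence names something else, and every barrier as measured from the minimum at the reactant end of the path. Terms for the bonds too: by bond order is meant the Wiberg bond order in the IAO basis.

Start with the two bonds to H9: what do H9-C7 and B9-H9 measure near the start of the stretch in which the bonds change? Once 1% of the stretch of the path in which the bonds change lies behind, the electronic energy at B3LYP-D3(BJ)/def2-SVP in the gas phase has come to 11.2 kcal/mol above the minimum at the reactant end of the path; H9-C7 measures 2.16 Å (bond order 0.04), B9-H9 measures 1.24 Å (0.88).

A sceptic wants the saddle point located, so where does the transition state lie? 22% of the stretch of the path in which the bonds change lies before the transition state.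

And how high does that saddle point stand over the reactant end? In the calculation the climb comes to a barrier of 12.4 kcal/mol in electronic energy above the minimum at the reactant end of the path at B3LYP-D3(BJ)/def2-SVP in the gas phase, set beside a barrier of 11.9 kcal/mol in electronic energy above the minimum at the reactant end of the path at ωB97M-V/def2-TZVP//B3LYP-D3(BJ)/def2-SVP in the gas phase.

By the bond orders, is this transition state early or late? Early or late is judged here by the bond orders: on average the two forming and breaking bonds have come 14% of their way at the transition state (early under 40%, late over 60%), which makes it early; the place on the way, in per cent of the stretch, is a second measure. The path has a single stage.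

What do H9-C7 and B9-H9 measure on the far side of the transition state? Once 24% of the stretch of the path in which the bonds change lies behind, the electronic energy at B3LYP-D3(BJ)/def2-SVP in the gas phase has come to 12.3 kcal/mol above the minimum at the reactant end of the path; H9-C7 measures 1.93 Å (bond order 0.11), B9-H9 measures 1.27 Å (0.78).

From the point at 24% of that stretch the energy has 57.2 kcal/mol yet to fall to the minimum at the product end of the path. The calculation gives a reaction energy of -44.9 kcal/mol in electronic energy between the minima at the two ends of the path at B3LYP-D3(BJ)/def2-SVP in the gas phase.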